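`C[Si-:9](C)[S@@H+:3]CCc1ccccc1F`

Si9-H3 has to be made and S3-H3 has to be broken in `C[Si-:9](C)[S@@H+:3]CCc1ccccc1F>>C[SiH:9](C)[S:3]CCc1ccccc1F`.

The step drawn here, read from left to right, is a shift of a hydrogen from sulfur to silicon in the Lewis adduct of a silylene with a single thiol molecule, the second half of the insertion into the S-H bond, computed in the gas phase.

What is the molecule on the left? It is neutral overall, with two formal charges on neighbouring atoms. Si9 carries the negative charge and three bonds: two to methyl groups and one to S3. S3 carries the positive charge and three bonds: to Si9, to H3 and to a methylene carbon.

What lies beyond that methylene carbon? The chain runs through two methylene groups to a benzene ring, and the ring carbon next to the one bearing the chain carries a fluorine.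

What is the molecule on the right? It is a silyl sulfide with no formal charge on any atom. Si9 has four bonds: two to methyl groups, one to S3 and the new one to the former H3. S3 has two bonds, to Si9 and to the methylene carbon, and its bond to H3 is gone.

A reaction energy is the difference between the reactant and the product, each at its lowest located minimum; one set of geometries, optimised at B3LYP-D3(BJ)/def2-SVP, serves both levels; the energies are electronic, in the gas phase.

At B3LYP-D3(BJ)/def2-SVP this step's reaction energy is -51.8 kcal/mol; at ωB97M-V/def2-TZVP it is -54.2 kcal/mol, a shift of -2.4 kcal/mol.

For this class (141 counted steps), the shift has its median at -1.7 kcal/mol; -2.5 kcal/mol to -0.9 kcal/mol holds eight of ten; this step is among those counted and lies inside that span.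

With a further step of this class in hand, the reaction energy at ωB97M-V/def2-TZVP is estimated as the one at B3LYP-D3(BJ)/def2-SVP less 1.7 kcal/mol, allowing 0.8 kcal/mol, as far as that span reaches from the median; what the margin covers is the shift's spread among the counted steps, not the error of either level.

Worked on this step, -51.8 kcal/mol less 1.7 kcal/mol makes -53.5 kcal/mol; at ωB97M-V/def2-TZVP the calculation gives -54.2 kcal/mol, a gap of 0.7 kcal/mol, inside the margin; the rule aside, 2.4 kcal/mol separates the value at B3LYP-D3(BJ)/def2-SVP from the value at ωB97M-V/def2-TZVP.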